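`CC[N+:1](=[CH2:8])[O-:6].C[C:5](C)=[CH2:3]`

Which bonds have to be made and broken among N1, C8, C3, C5 and O6 is read off the reaction as drawn, `CC[N+:1](=[CH2:8])[O-:6].C[C:5](C)=[CH2:3]>>CC[N:1]1[CH2:8][CH2:3][C:5](C)(C)[O:6]1`. As drawn, from left to right, this step is a 1,3-dipolar cycloaddition of a nitrone to an alkene. The left side holds two molecules. The nitrone `[CH2:8]=[N+:1]([O-:6])CC` has a methylene end, C8, doubly bonded to N1; N1 carries the formal positive charge and an ethyl group, and O6, singly bonded to N1, carries the formal negative charge. The alkene `[CH2:3]=[C:5](C)C` has a methylene end, C3, doubly bonded to C5, and C5 bears two methyl groups. The right side holds one molecule, `CC[N:1]1[CH2:8][CH2:3][C:5](C)(C)[O:6]1`, which carries no formal charge. C8-C3 is a new bond, and O6-C5 is a new bond. C8-N1 drops to a single bond, and C3-C5 drops to a single bond. The ring of the product has five atoms, running N1, C8, C3, C5, O6. Both levels are run on one set of geometries, from B3LYP-D3(BJ)/def2-SVP; electronic energies in the gas phase are used throughout; a reaction energy is the difference between the separate, relaxed molecules of the two sides. At B3LYP-D3(BJ)/def2-SVP this step's reaction energy is -32.6 kcal/mol; at ωB97M-V/def2-TZVP it is -36.8 kcal/mol; that is a shift of -4.2 kcal/mol. Within the class, over 482 counted steps, the same change of level shifts the reaction energy by -3.8 kcal/mol in the median, by -6.0 kcal/mol to -2.4 kcal/mol in eight of ten; among those counted, this step lies inside that span. For a further step in this class, its reaction energy at B3LYP-D3(BJ)/def2-SVP less 3.8 kcal/mol stands for the one at ωB97M-V/def2-TZVP, with a margin of 2.2 kcal/mol, as far as that span reaches from the median; that margin is on the change of level alone. Applied to this step, the rule turns -32.6 kcal/mol into -36.4 kcal/mol (less 3.8 kcal/mol); the value computed at ωB97M-V/def2-TZVP is -36.8 kcal/mol, 0.4 kcal/mol away, inside the margin.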